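On seeing the two reactants, `NCCO` and `C#CC`, the forecaster thought of a double hydrogen transfer in a single cyclic event. What has to be known before such a reading can carry a number? The drawn structures come before anything else. In the labelled reaction `C[C:9]#[CH:8].N[CH2:6][CH2:2]O>>C[CH:9]=[CH2:8].N/[CH:6]=[CH:2]\O`, H6 sits on C6, the carbon that bears the amino group, and H2 sits on C2, the carbon that bears the hydroxyl group. C8 is the unsubstituted carbon of the triple bond, and C9 is the one that carries the methyl group. Between reactants and products, H6-C6 breaks and C8-H6 forms. Likewise H2-C2 breaks and C9-H2 forms. The six reacting atoms close a ring at the transition state. The products are `C=CC` and `N/C=C\O`.

How high would the barrier be? The forecaster reasoned that two strong bonds from carbon to hydrogen must stretch at once, with scant help from charge separation, so that the cost should be high. It reasoned that the amino and hydroxyl groups would weaken those two bonds through their lone pairs, and that the same lone pairs would stabilise the new double bond of the donor. It thought that turning a triple bond into a double bond should release a good deal of energy, so that the step would be exothermic. The forecaster argued that the polarity of the donor's bonds to hydrogen would be of the wrong sense for delivery to a neutral alkyne, so that the lowering should stay limited.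

Where would the transition state lie? The forecaster judged that it would be central. It expected H6-C6 to be stretched and C8-H6 to be the longer of the two.

What stands behind the numbers that can test this?

Bond orders (Wiberg, IAO basis) and IAO charges are ours, at B3LYP-D3(BJ)/def2-SVP on the geometries of the RGD1 data set. The saddle point and the energies are that set's own: electronic energies at B3LYP-D3/TZVP in the gas phase, each side as the set optimised it, each molecule on its own. The set assigned the saddle point to this reaction with a trained classifier, and it reports no path followed from it at a DFT level.

The geometry of the ring comes next. The saddle point shows 1.33 Å for C9-H2 and 1.50 Å for C8-H6 and 1.38 Å for H2-C2 and 1.27 Å for H6-C6 at the transition state. How much bonding do these distances carry? For the hydrogen on the amino-bearing carbon the calculation gives an H6-C6 bond order of 0.59 and a C8-H6 bond order of 0.35. For the other hydrogen it gives an H2-C2 bond order of 0.45 and a C9-H2 bond order of 0.47. On that second pair: at the transition state, H2-C2 and C9-H2 are about equally far along. The two carbon-carbon bonds of the ring are part of the picture as well: the calculation gives a C2-C6 bond order of 1.19 at the transition state and a C9-C8 bond order of 2.30. On the four bonds to hydrogen as a group: on average the four forming and breaking bonds stand at 44% of their change in bond order.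

Is charge separated in the ring? The calculation gives a charge of -0.31 e on C8 and a charge of 0.13 e on H6.

Now the energies. The calculation gives a barrier of 42.8 kcal/mol above the separate reactants. For the balance between the two sides it gives a reaction energy that comes to -17.3 kcal/mol. For the way back it gives a reverse barrier above the separate products that comes to 60.1 kcal/mol.

What became of each item? On the height: the blind forecast of 41.0 kcal/mol for the barrier was 1.8 kcal/mol too low, which counts as a hit. On the place of the saddle point: the blind forecast that the transition state would be central holds: the transition state is central. On the forming bond to C8: the blind forecast of 1.45 Å for C8-H6 at the transition state was 0.05 Å too short, which counts as a hit. On the breaking bond at C6: the forecast of 1.35 Å for H6-C6 was 0.08 Å too long, which counts as a hit.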